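`c1ccc([N+:5](=[CH2:4])[O-:7])cc1.FC[C:8]#[CH:2]>>FC[C:8]1=[CH:2][O:7][N:5](c2ccccc2)[CH2:4]1`

`CC[N+:5](=[CH2:4])[O-:7].FC[C:8]#[CH:2]>>CC[N:5]1[CH2:4][C:8](CF)=[CH:2][O:7]1`

The two reactions shown share their class: either one, taken from left to right as drawn, is a 1,3-dipolar cycloaddition of a nitrone to an alkyne.

The phenyl member and the ethyl member start from the same alkyne: C8 and C2 are joined by a triple bond, with a fluoromethyl group on C8 and a hydrogen on C2. Both also start from a nitrone with the same reacting unit: a methylene carbon, C4, double-bonded to a positively charged N5, which also carries a negatively charged O7. The left-hand side of each reaction therefore holds two separate molecules, the nitrone and the alkyne. The right-hand side holds one molecule with a ring of five atoms, running N5, C4, C8, C2, O7 and back to N5. Two bonds form: C4-C8 and O7-C2. C4-N5 drops to a single bond. C8-C2 drops to a double bond, which now lies in the ring. The formal charges on N5 and O7 are gone from the drawing. The one group that changes is the group on N5: a phenyl ring in the phenyl member, an ethyl group in the ethyl member. On both sides of each reaction, that group is bonded directly to N5, an atom whose bonds change.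

Two reaction energies within 1.0 kcal/mol of each other are too close to call; otherwise the more negative one is named as the lower; neither the kind of energy nor the level changes: each number is an electronic reaction energy at B3LYP-D3(BJ)/def2-SVP; right-hand side less left-hand side, taken between the separate, relaxed molecules of the two sides: that is either member's reaction energy; structures are not part of the comparison: reactants and products are the gas-phase ones in both media.

The phenyl member's reaction energy in the gas phase amounts to -57.2 kcal/mol, the ethyl member's to -52.8 kcal/mol: a difference of 4.4 kcal/mol, and the phenyl member lies lower.

In a conductor-like polarizable continuum model of toluene the reaction energy of the phenyl member is -54.8 kcal/mol and that of the ethyl member -50.2 kcal/mol; the difference comes to 4.6 kcal/mol, and the lower value belongs to the phenyl member.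

Run the ethyl member's reaction forwards and the phenyl member's backwards, on paper: the energy of that exchange is the ethyl member's reaction energy less the phenyl member's.

The phenyl member's reaction energy shifts by +2.4 kcal/mol between the gas phase and the conductor-like model of toluene; the ethyl member's shifts by +2.6 kcal/mol; the difference reads +4.4 kcal/mol in the gas phase and +4.6 kcal/mol in the conductor-like model of toluene and so changes by 0.2 kcal/mol.

From 307 reactions of this class 301 pairs were formed and counted: the median shift of a reaction energy is 2.9 kcal/mol in size, the median change of a difference 0.2 kcal/mol; eight in ten differences change by 0.5 kcal/mol or less; for the 193 pairs that can be ranked in the gas phase, the ranking in the conductor-like model of toluene is the same in 183, reversed in none and too close to call in 10; that count includes this pair.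

Given a further pair from this class, take the difference in the conductor-like model of toluene to be its value in the gas phase: within 0.5 kcal/mol of that value eight times out of ten; the ranking is kept in 183 of 193 ranked pairs; single reaction energies are shifted at least twice as much, 2.9 kcal/mol against 0.2 kcal/mol in the median; agreement between the two settings is counted; the accuracy of the continuum model is a separate matter.

For this pair the rule is off by 0.2 kcal/mol, a miss within the 0.5 kcal/mol that covers eight pairs in ten; the ranking is the same both times: the phenyl member lies lower in the gas phase and in the conductor-like model of toluene.

How often such an estimate holds was counted on some computed cases of the class; for further cases it may hold less often.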